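Notes to self on this step: `[N-:3]=[N+:9]=[O:5].N#CC[C:6]1=[CH:2]CCCC1>>N#CC[C@@:6]12CCCC[C@@H:2]1[N:3]=[N:9][O:5]2`.

Seeing the structures, the forecaster thought the linear molecule on the left would be a reluctant reactant. The step drawn here, read from left to right, is a 1,3-dipolar cycloaddition of nitrous oxide to an alkene. Partner A is `[N-:3]=[N+:9]=[O:5]`, which bears N3, O5 and N9, and partner B is `N#CC[C:6]1=[CH:2]CCCC1`, which bears C2 and C6.

N3 and O5 are the two ends of partner A, with N9 between them. In partner B, C2 and C6 are the two carbons of the double bond in a six-membered ring; C2 carries a hydrogen and C6 carries the cyanomethyl group. The other four ring atoms are methylene carbons. Two bonds form, O5-C6 and N3-C2, and a five-membered ring of O5, N9, N3, C2 and C6 closes onto the six-membered ring. C6-C2 and O5-N9 each drop to a single bond as drawn.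

The forecaster reasoned that partner A would be very stable and a poor match for an ordinary alkene in its frontier orbitals. It reasoned that the oxygen end would be a weak nucleophile. The cyanomethyl group was expected to give no real help, and C6 would be the harder carbon to reach. The forecaster inferred a value for the barrier from these points. For the lengths, the forecaster reasoned that N3 should be the better nucleophile (probably a mistake, as the nucleophilic end of nitrous oxide is usually the oxygen) and that C2 should be the easier carbon to attack. It expected N3-C2 to be the shorter of the two, with a clearly longer O5-C6. The forecaster judged from its barrier and from the energy of ring formation that the transition state should sit around the midpoint of the path.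

Now the calculation. The path has a single stage. At the saddle point the reacting atoms form a ring of five. Start at the oxygen end, where the optimised structure has O5-C6 at 2.09 Å at the transition state. The forecast of 2.45 Å for O5-C6 turned out 0.36 Å too long. At the nitrogen end the same structure has N3-C2 at 2.01 Å, and the forecast of 2.15 Å for N3-C2 turned out 0.14 Å too long, which counts as a hit. For scale, the path ends with O5-C6 at 1.44 Å at the product end of the path and N3-C2 at 1.48 Å.

By bond order is meant the Wiberg bond order in the IAO basis, by charge the IAO charge, at B3LYP-D3(BJ)/def2-SVP. How far have the bonds come? The two new bonds show an O5-C6 bond order of 0.31 at the transition state and an N3-C2 bond order of 0.45. The bonds drawn in the two partners show an O5-N9 bond order of 1.37, a C6-C2 bond order of 1.42 and an N3-N9 bond order of 2.08. In terms of progress, O5-C6 stands at 34% of its change in bond order, and N3-C2 stands at 47% of its change in bond order. On average the two forming bonds stand at 40% of their change in bond order, alongside a synchronicity of 0.84 at the transition state. The blind forecast that the transition state would be central holds: the transition state is central.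

Charge moves between the partners as well: partner A has taken up 0.20 e of charge at the transition state, and partner B has given up 0.20 e of charge at the transition state. For the reacting carbons the path opens with 0.00 e on C6 at the reactant end of the path and -0.15 e on C2. At the saddle point the same carbons have 0.09 e on C6 at the transition state and -0.12 e on C2.

Now the energies. Unless the sentence names something else, read every energy as electronic energy at ωB97M-V/def2-TZVP on geometries from B3LYP-D3(BJ)/def2-SVP in the gas phase and every barrier as measured from the separated molecules. Across the whole step the calculation reaches a reaction energy of -13.2 kcal/mol at ωB97M-V/def2-TZVP//B3LYP-D3(BJ)/def2-SVP in the gas phase, in electronic energy, between the separate, relaxed molecules of the two sides. Reshaping the partners has its price: the electronic distortion energy of partner B at B3LYP-D3(BJ)/def2-SVP in the gas phase, 11.2 kcal/mol, is smaller than that of partner A, 36.8 kcal/mol. The 36.8 kcal/mol of electronic energy to distort partner A, the 11.2 kcal/mol of electronic energy to distort partner B and the electronic interaction energy of -23.3 kcal/mol between them add up to the barrier of 24.7 kcal/mol in electronic energy above the separated molecules at B3LYP-D3(BJ)/def2-SVP in the gas phase. The climb to judge comes out as a barrier of 30.2 kcal/mol at ωB97M-V/def2-TZVP//B3LYP-D3(BJ)/def2-SVP in the gas phase, in electronic energy, above the separated molecules. The blind forecast of 29.0 kcal/mol for the barrier in electronic energy above the separated molecules at ωB97M-V/def2-TZVP//B3LYP-D3(BJ)/def2-SVP in the gas phase turned out 1.2 kcal/mol too low, which counts as a hit.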